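`CC(C)CC[S@@H+:5][Si-:6](C)C`

Start with what hangs on the two reacting atoms. Sulfur S5 carries a branched five-carbon chain and a hydrogen, H5, and it is bonded to silicon Si6. Besides sulfur, Si6 carries two methyl groups. As drawn, S5 bears a formal plus charge and Si6 a formal minus charge. Here is the step: `CC(C)CC[S@@H+:5][Si-:6](C)C>>CC(C)CC[S:5][SiH:6](C)C`. As drawn, from left to right, this step is a shift of a hydrogen from sulfur to silicon in the Lewis adduct of a silylene with a single thiol molecule, the second half of the insertion into the S-H bond, computed in the gas phase.

Reading the two sides, the S5-H5 bond breaks and the Si6-H5 bond forms, and both formal charges are gone on the right. Sulfur keeps its chain and its bond to silicon, and silicon now holds the hydrogen beside its two methyl groups.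

The saddle point and the minima on both sides were optimised at B3LYP-D3(BJ)/def2-SVP, and every other level here is a single point on those structures. Two plain questions come to mind when I look at a computed step like this. How high is the wall between the adduct and the product? And how far does that number differ from one level to another?

Energies are given in electronic energy at B3LYP-D3(BJ)/def2-SVP in the gas phase and a barrier is counted from the reactant at its lowest located minimum, unless something else is named. To get across, this step has to pass a 10.5 kcal/mol barrier at B3LYP-D3(BJ)/def2-SVP in the gas phase, in electronic energy, above the reactant at its lowest located minimum. The next level in line gives a 13.5 kcal/mol barrier at M06-2X/6-311+G(d,p)//B3LYP-D3(BJ)/def2-SVP in the gas phase, in electronic energy, above the reactant at its lowest located minimum. The third level gives a 9.5 kcal/mol barrier at PBE0-D3(BJ)/def2-SVP//B3LYP-D3(BJ)/def2-SVP in the gas phase, in electronic energy, above the reactant at its lowest located minimum.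

Now the other end of the step, the product set against the reactant. The calculation arrives at a -52.1 kcal/mol reaction energy at B3LYP-D3(BJ)/def2-SVP in the gas phase, in electronic energy, between the reactant and the product, each at its lowest located minimum. The next level gives a -52.2 kcal/mol reaction energy at M06-2X/6-311+G(d,p)//B3LYP-D3(BJ)/def2-SVP in the gas phase, in electronic energy, between the reactant and the product, each at its lowest located minimum. The third level gives a -53.8 kcal/mol reaction energy at PBE0-D3(BJ)/def2-SVP//B3LYP-D3(BJ)/def2-SVP in the gas phase, in electronic energy, between the reactant and the product, each at its lowest located minimum.

Back to the barrier, with each single-point level set against the level of the geometry. Taking the levels in the same order, from B3LYP-D3(BJ)/def2-SVP to M06-2X/6-311+G(d,p)//B3LYP-D3(BJ)/def2-SVP the barrier, counted from the reactant at its lowest located minimum, rises by 3.0 kcal/mol; both barriers are in electronic energy in the gas phase. For the remaining level, from B3LYP-D3(BJ)/def2-SVP to PBE0-D3(BJ)/def2-SVP//B3LYP-D3(BJ)/def2-SVP the barrier, counted from the reactant at its lowest located minimum, moves by 1.0 kcal/mol: the two values count as about the same; both barriers are in electronic energy in the gas phase.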